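`C1CCC(CC[S@@H+:4][SiH2-:6])C1>>C1CCC(CC[S:4][SiH3:6])C1`

`COc1ccccc1CC[S@H+:4][SiH2-:6]>>COc1ccccc1CC[S:4][SiH3:6]`

Each of the two reactions drawn here, read from left to right, is a shift of a hydrogen from sulfur to silicon in the Lewis adduct of a silylene with a single thiol molecule, the second half of the insertion into the S-H bond, computed in the gas phase.

The single change between the two structures is the ring at the end of the two-carbon chain. The cyclopentyl member carries a saturated ring of five carbons there. The 2-methoxyphenyl member carries a benzene ring with a methoxy group on the ring carbon next to the one that bears the chain. Everything else in the drawing is shared. Each starting molecule has a sulfur atom, S4, bonded to three partners: the chain, the hydrogen H4 and the silicon atom Si6, which has two hydrogens of its own. S4 bears a formal positive charge and Si6 a formal negative charge, so each molecule is neutral overall. In both members the Si6-H4 bond forms and the S4-H4 bond breaks. The Si6-S4 bond is drawn single on both sides. The changed group sits away from the reacting atoms: two methylene carbons lie between S4 and the ring. Each product is drawn uncharged at every atom: S4 holds the chain and Si6, and Si6 holds three hydrogens, the former H4 among them.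

The kind of energy and the medium stay the same throughout: electronic energy, in the gas phase; which barrier is the lower is said only for gaps over 1.0 kcal/mol; each structure is the one optimised at B3LYP-D3(BJ)/def2-SVP, whatever the level of its energy; the two barriers have the same kind of zero: the reactant at its lowest located minimum.

The cyclopentyl member comes to a barrier of 15.4 kcal/mol at B3LYP-D3(BJ)/def2-SVP, the 2-methoxyphenyl member to one of 19.0 kcal/mol; the gap is 3.6 kcal/mol, and the lower barrier is the cyclopentyl member's.

For the cyclopentyl member the barrier at ωB97M-V/def2-TZVP is 19.2 kcal/mol, for the 2-methoxyphenyl member it is 22.8 kcal/mol; the gap is 3.6 kcal/mol, and the lower barrier is the cyclopentyl member's.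

The barriers move by +3.8 kcal/mol for the cyclopentyl member and by +3.8 kcal/mol for the 2-methoxyphenyl member between B3LYP-D3(BJ)/def2-SVP and ωB97M-V/def2-TZVP; the gap, the 2-methoxyphenyl member's barrier less the cyclopentyl member's, stays at +3.6 kcal/mol: unchanged to the tenth.

For the 123 pairs counted in this class, which 117 reactions make up, a single barrier moves by a median of 3.8 kcal/mol, the gap of a pair by a median of 0.5 kcal/mol, signs left aside; eight of ten gaps stay within 0.9 kcal/mol; of the 50 pairs with a called gap at B3LYP-D3(BJ)/def2-SVP the order is the same at ωB97M-V/def2-TZVP for 42, the other way round for none and too close to call for 8; the class's count takes in this pair too.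

Should a further pair of this class come up, what the gap is at B3LYP-D3(BJ)/def2-SVP serves as the estimate at ωB97M-V/def2-TZVP, and eight of ten stay within 0.9 kcal/mol of that; the barriers themselves move at least twice as far: 3.8 kcal/mol in the median against 0.5 kcal/mol; these numbers are on the change of level alone, not on how true either level is.

This pair's own move of the gap, 0.0 kcal/mol, lies within the 0.9 kcal/mol that covers eight cases of ten; and the order stands: the lower barrier is the cyclopentyl member's at B3LYP-D3(BJ)/def2-SVP and at ωB97M-V/def2-TZVP.

How often such an estimate holds was counted on some computed cases of the class; for further cases it may hold less often.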